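I start from the drawing: `N#CC[C:9]1=[CH:4][CH:6]=[CH:8][C@H:1]1[SiH3:7]>>N#CC[C@:9]1([SiH3:7])[CH:4]=[CH:6][CH:8]=[CH:1]1`. The ring in both structures has five atoms. On the left the silyl group sits on C1, the one saturated ring carbon. C1 also carries a hydrogen. Its neighbour C9 is an alkene carbon and bears the cyanomethyl group. C9 has no hydrogen. On the right C9 carries both groups, and C1 is an alkene carbon with its hydrogen. The silyl group has moved to the next ring carbon. So Si7-C9 forms and Si7-C1 breaks. C1-C8 rises to a double bond and C4-C6 rises to a double bond. C9-C4 drops to a single bond and C6-C8 drops to a single bond. The step drawn here, read from left to right, is a [1,5]-sigmatropic shift of a silyl group around a cyclopentadiene ring.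

Before any number, I go through the forecaster's reasoning. The forecaster reasoned that silicon is large and that its long polarisable bonds to carbon could bridge two neighbouring ring carbons. It expected the transition structure to be reached more cheaply than in a hydrogen or alkyl shift. The cyanomethyl group on C9 should neither help nor hurt the bridged structure much. The forecaster judged that substituents should prefer the alkene positions of the ring. It reasoned that two groups on one saturated carbon would cost a little extra. The product should therefore lie somewhat uphill of the reactant.

Now I need a common footing for the energies: energies are given in electronic energy at ωB97M-V/def2-TZVP//B3LYP-D3(BJ)/def2-SVP in the gas phase, unless something else is named, and a barrier is counted from the reactant at its lowest located minimum. The height of the climb is what I want first. The calculation gives a barrier in electronic energy above the reactant at its lowest located minimum at ωB97M-V/def2-TZVP//B3LYP-D3(BJ)/def2-SVP in the gas phase that comes to 13.8 kcal/mol. The blind forecast of 15.0 kcal/mol for the barrier in electronic energy above the reactant at its lowest located minimum at ωB97M-V/def2-TZVP//B3LYP-D3(BJ)/def2-SVP in the gas phase was 1.2 kcal/mol too high, which counts as a hit.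

Now I ask where the count begins. The other end of my choice is the start of the path itself, and there I write down a barrier in electronic energy above the minimum at the reactant end of the path at ωB97M-V/def2-TZVP//B3LYP-D3(BJ)/def2-SVP in the gas phase that comes to 13.8 kcal/mol.

Next I keep the geometries and change the level. On the geometries optimised at B3LYP-D3(BJ)/def2-SVP, the saddle point's and those of the minima on both sides, the barrier in electronic energy above the reactant at its lowest located minimum in the gas phase comes to 15.4 kcal/mol at B3LYP-D3(BJ)/def2-SVP, 12.9 kcal/mol at PBE0-D3(BJ)/def2-SVP, 12.6 kcal/mol at PBE0-D3(BJ)/def2-TZVP, 15.5 kcal/mol at ωB97X-D/def2-SVP and 13.8 kcal/mol at ωB97M-V/def2-TZVP. I hold each one against the geometry's own level. Set against B3LYP-D3(BJ)/def2-SVP, PBE0-D3(BJ)/def2-SVP//B3LYP-D3(BJ)/def2-SVP lowers the barrier, counted from the reactant at its lowest located minimum, by 2.5 kcal/mol, both in electronic energy in the gas phase. Next, set against B3LYP-D3(BJ)/def2-SVP, PBE0-D3(BJ)/def2-TZVP//B3LYP-D3(BJ)/def2-SVP lowers the barrier, counted from the reactant at its lowest located minimum, by 2.7 kcal/mol, both in electronic energy in the gas phase. Last, set against B3LYP-D3(BJ)/def2-SVP, ωB97X-D/def2-SVP//B3LYP-D3(BJ)/def2-SVP moves the barrier, counted from the reactant at its lowest located minimum, by 0.1 kcal/mol, which counts as about the same, both in electronic energy in the gas phase.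

Now I go to where the step leads. I note a reaction energy in electronic energy between the minima at the two ends of the path at ωB97M-V/def2-TZVP//B3LYP-D3(BJ)/def2-SVP in the gas phase that comes to 3.1 kcal/mol. I add a reaction energy in electronic energy between the minima at the two ends of the path at B3LYP-D3(BJ)/def2-SVP in the gas phase that comes to 3.5 kcal/mol. I also count a reaction energy in electronic energy between the separate, relaxed molecules of the two sides at ωB97M-V/def2-TZVP//B3LYP-D3(BJ)/def2-SVP in the gas phase that comes to 3.1 kcal/mol. On the reaction energy, the blind forecast of 3.0 kcal/mol for the reaction energy in electronic energy between the separate, relaxed molecules of the two sides at ωB97M-V/def2-TZVP//B3LYP-D3(BJ)/def2-SVP in the gas phase was 0.1 kcal/mol too low, which counts as a hit.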